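Start with what you can read off the structures, and above all with the groups at the reacting atoms: `CC(C)(C)/[CH:6]=[N+:9](/C)[O-:7].CC(=O)[C:3]#[CH:2]>>CC(=O)[C:3]1=[CH:2][O:7][N:9](C)[C@H:6]1C(C)(C)C`. The step drawn here, read from left to right, is a 1,3-dipolar cycloaddition of a nitrone to an alkyne.

What sits on the carbon of the nitrone? C6 carries a tert-butyl group and one hydrogen, and a double bond joins it to N9. N9 carries a methyl group and O7, with a formal positive charge on N9 and a formal negative charge on O7. And on the other partner? A triple bond joins C3 and C2. C3 carries an acetyl group, with the carbonyl carbon bonded directly to C3, and C2 is the terminal carbon, with one hydrogen.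

Which bonds have to change? Pair the ends as the labels do, and you see that C6 meets C3 while O7 meets C2. Two bonds form: C6-C3 joins the carbon bearing the tert-butyl group to the carbon bearing the acetyl group, and O7-C2 joins the oxygen to the terminal carbon. C6-N9 drops to a single bond, and C3-C2 is a double bond in the product. At the saddle point the reacting atoms C6, N9, O7, C2 and C3 form a ring of five atoms.

What is new in the product? It has a five-membered ring in which oxygen and nitrogen are neighbours, and the formal charges are gone. C3 bears the acetyl group on the ring double bond, C2 bears its hydrogen, N9 bears its methyl group, and C6, with tert-butyl and hydrogen, is now a stereocentre.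

Barriers from the separated molecules, in electronic energy, in the gas phase, on geometries optimised at B3LYP-D3(BJ)/def2-SVP. At B3LYP/def2-SVP this step's barrier is 13.8 kcal/mol, at B3LYP-D3(BJ)/def2-SVP 4.4 kcal/mol: a move by -9.4 kcal/mol. Its class, 194 steps computed alike, has a median of -7.7 kcal/mol for that change, with eight of ten from -9.1 kcal/mol to -6.1 kcal/mol: this step lies under the lower end of that span. In eight of ten or more of these steps the class's median, added to the barrier at B3LYP/def2-SVP, gave the barrier at B3LYP-D3(BJ)/def2-SVP to within 1.6 kcal/mol: on a next step of the class computed alike allow for that much. This step's own sum, 6.1 kcal/mol, misses its barrier at B3LYP-D3(BJ)/def2-SVP by 1.7 kcal/mol: more than the allowance.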